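`COc1ccc([C:6]#[N+:9][CH2-:4])cc1.FC(F)C[C:8]#[CH:1]>>COc1ccc([C:6]2=[N:9][CH2:4][C:8](CC(F)F)=[CH:1]2)cc1`

`COc1ccc([C:6]#[N+:9][CH2-:4])cc1.FC(F)(F)C[C:8]#[CH:1]>>COc1ccc([C:6]2=[N:9][CH2:4][C:8](CC(F)(F)F)=[CH:1]2)cc1`

The two reactions shown share their class: either one, taken from left to right as drawn, is a 1,3-dipolar cycloaddition of a nitrile ylide to an alkyne.

The difluoromethyl member and the trifluoromethyl member share one left-hand molecule, the nitrile ylide: a para-methoxyphenyl ring carries C6, C6 is joined by a triple bond to N9, which bears a formal positive charge, and N9 is bonded to the methylene end C4, which bears a formal negative charge. Beside it stands a terminal alkyne, with hydrogen on C1, a triple bond C1-C8, and a side chain on C8. The right-hand side of each reaction is one neutral molecule that holds a five-membered ring. Its ring atoms, in sequence, are C6, N9, C4, C8 and C1. Two bonds form, C6-C1 and C4-C8, and no connection between two atoms is gone. The triple bond C1-C8 stands as a double bond on the right, the carbon-nitrogen triple bond is likewise a double bond there, and the formal charges on N9 and C4 are gone. The one group changed stands at the end of the side chain on C8: the difluoromethyl member has a difluoromethyl group there, the trifluoromethyl member a trifluoromethyl group. On the left-hand side an unlabelled methylene carbon lies between this group and C8, so the group stands further off, on no atom whose bonds change and next to none. On the right-hand side the same methylene carbon lies between the group and the ring atom C8, now bonded to C4 and doubly to C1.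

A reaction energy is, for both members, the difference between the separate, relaxed molecules of the two sides, left-hand side subtracted from right-hand side; the same structures, optimised at B3LYP-D3(BJ)/def2-SVP, are used for both kinds of energy, and the harmonic frequencies come from that level; lower means further towards the negative; at 1.0 kcal/mol or less apart, two reaction energies are too close to call; the four reaction energies are computed at B3LYP-D3(BJ)/def2-SVP for the gas phase; the conditions behind a free energy are an ideal gas at 1 atm for each molecule, and 298.15 K; two molecules end as one in both reactions: translation and rotation are given up for vibration, a loss of entropy that the free energy counts and the electronic energy does not. In electronic energy, -94.3 kcal/mol is computed as the reaction energy of the difluoromethyl member, -94.8 kcal/mol as that of the trifluoromethyl member; neither is named as the lower, since 0.5 kcal/mol is too close to call. Taken in free energy, the reaction energy is -75.3 kcal/mol in the difluoromethyl member's case and -76.6 kcal/mol in the trifluoromethyl member's; the difference comes to 1.3 kcal/mol, and the lower value belongs to the trifluoromethyl member. The difference, the trifluoromethyl member's reaction energy less the difluoromethyl member's, is itself a reaction energy: that of a formal exchange, the trifluoromethyl member's reaction run forwards and the difluoromethyl member's run backwards. The step from electronic energy to free energy changes the reaction energy of the difluoromethyl member by +19.0 kcal/mol and that of the trifluoromethyl member by +18.2 kcal/mol; that takes the difference from -0.5 kcal/mol to -1.3 kcal/mol: a change of 0.8 kcal/mol. From 187 reactions of this class 175 pairs were formed and counted: by size, reaction energies shift by 19.3 kcal/mol in the median and differences change by 0.4 kcal/mol; eight in ten differences change by no more than 0.8 kcal/mol; for the 99 pairs that can be ranked in electronic energy, the ranking in free energy is the same in 82, reversed in none and too close to call in 17; the pairs counted for the class include this pair. On a further pair from this class, no correction is applied: the difference in electronic energy is taken over in free energy, and eight times out of ten that misses by 0.8 kcal/mol or less; of the 99 ranked pairs the ranking survives in 82; one reaction energy alone shifts by 19.3 kcal/mol in the median, at least double the 0.4 kcal/mol of a difference; the accuracy of the harmonic treatment is not what these counts test. The rule, applied to this pair, misses by 0.8 kcal/mol, within the 0.8 kcal/mol allowed; no ranking can be given in electronic energy; in free energy the trifluoromethyl member is the lower.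

How often such an estimate holds was counted on some computed cases of the class; for further cases it may hold less often.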